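The bonds that have to be made and broken, each named by its atom labels, can be read from the reaction as drawn: `C[Si](C)(C)[C:8]1=[CH:2][CH2:7][C:9](=O)[O:1][CH2:3]1>>C[Si](C)(C)[C:8]([CH:2]=[CH2:7])=[CH2:3].O=[C:9]=[O:1]`. As drawn, from left to right, this step is a retro-hetero-Diels-Alder loss of carbon dioxide from a 3,6-dihydro-2-pyranone to a diene.

The reactant `C[Si](C)(C)[C:8]1=[CH:2][CH2:7][C:9](=O)[O:1][CH2:3]1` is a single six-membered ring with one oxygen atom among its members. Read round that ring, C8 carries the trimethylsilyl group and is double-bonded to C2, which bears one hydrogen. C2 is singly bonded to the methylene carbon C7, and C7 to the carbonyl carbon C9, whose second oxygen lies outside the ring as the carbonyl oxygen. C9 is singly bonded to the ring oxygen O1, O1 to the methylene carbon C3, and C3 back to C8.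

Two ring bonds break: C7-C9 and C3-O1. These two bonds are the ones that tie the C9 and O1 pair into the ring, and neither of them touches C8. No bond forms between atoms that are unbonded in the reactant, and every other change is one of order between atoms that are already joined. C7-C2 rises to a double bond. C8-C3 rises to a double bond. C2-C8 drops to a single bond. O1-C9 rises to a double bond. The trimethylsilyl group stands on C8 on both sides of the arrow, and its carbon-silicon bond is absent from the list of changes.

One molecule gives two, and the ring is gone. C7 and C3 are now the methylene ends of the diene `C=CC(=C)[Si](C)(C)C`, and C9 bears two doubly bonded oxygen atoms in carbon dioxide `O=C=O`.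

Counted from the reactant at its lowest located minimum; in this class one molecule passes through the saddle point; all at B3LYP-D3(BJ)/def2-SVP in the gas phase, the geometries and harmonic frequencies too. The energy that vibrations keep at absolute zero, the zero-point energy, differs between starting point and saddle point: that difference is added. In electronic energy 40.3 kcal/mol, with zero-point energy 37.7 kcal/mol: this reaction's correction comes to -2.6 kcal/mol. In the 491 reactions counted for this class the median correction is -2.5 kcal/mol, four in five from -2.8 kcal/mol to -2.1 kcal/mol. Among these reactions a correction of -2.5 kcal/mol brought the electronic barrier to the one with zero-point energy, within a margin of 0.4 kcal/mol, in at least four cases in five. Here: 37.8 kcal/mol with the median correction, 37.7 kcal/mol by the calculation: 0.1 kcal/mol apart, inside the margin.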